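`CO[C:8]1=[N:2][C@@H:3](Cl)[CH2:7]1>>CO[C:8](/[N:2]=[CH:3]/Cl)=[CH2:7]`

`CO[C:8]1=[N:2][C@H:3](C2OCCO2)[CH2:7]1>>CO[C:8](/[N:2]=[CH:3]/C1OCCO1)=[CH2:7]`

Taken from left to right as drawn, the one reaction is a four-electron ring opening of a 1-azetine and so is the other.

Same in both members: the left-hand side is a four-membered ring with one nitrogen in it, and the right-hand side is an open chain. Ring atoms, in order: C8, N2, C3, C7, with C7 a methylene carbon bonded back to C8. C8 carries a methoxy group and is double-bonded to N2. On the right-hand side the chain reads C7, C8, N2, C3, with C7 now a methylene end and C3 the other end of the backbone.

Bond changes, once for both members: C7-C3 breaks. C7-C8 rises to a double bond, and N2-C3 rises to a double bond. C8-N2 drops to a single bond.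

The one group changed sits on C3: a chlorine atom in the chloro member, a 1,3-dioxolan-2-yl group in the 1,3-dioxolan-2-yl member. That group is a five-membered ring with two oxygens, attached through the carbon between them. Position on the left-hand side: directly on C3, the ring carbon that holds C7-C3. Position on the right-hand side: still directly on C3, now the chain-end carbon of the N2-C3 double bond. On each side, then, the group stands on an atom whose bonds change.

Structures are not part of the comparison: reactants and products are those optimised at B3LYP-D3(BJ)/def2-SVP for both levels; the four reaction energies are electronic energies, computed for the gas phase; lower means more negative or less positive, and a lower member is named only where the two differ by more than 1.0 kcal/mol; both reaction energies are defined alike: the difference between the reactant and the product, each at its lowest located minimum, with the left-hand side subtracted.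

The reaction energies at M06-2X/def2-TZVP are 2.3 kcal/mol (the chloro member) and 7.0 kcal/mol (the 1,3-dioxolan-2-yl member): the chloro member is lower in reaction energy by 4.7 kcal/mol.

Taken at ωB97M-V/def2-TZVP, the reaction energy is 4.5 kcal/mol in the chloro member's case and 9.1 kcal/mol in the 1,3-dioxolan-2-yl member's: a difference of 4.6 kcal/mol, and the chloro member lies lower.

Subtracting the chloro member's reaction energy from the 1,3-dioxolan-2-yl member's gives the energy of a formal exchange: the 1,3-dioxolan-2-yl member's reaction forwards, the chloro member's backwards.

From M06-2X/def2-TZVP to ωB97M-V/def2-TZVP, +2.2 kcal/mol is the shift of the chloro member's reaction energy and +2.1 kcal/mol that of the 1,3-dioxolan-2-yl member's; the difference was +4.7 kcal/mol and becomes +4.6 kcal/mol: a change of 0.1 kcal/mol.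

For this class the count runs over 399 pairs, which draw on 336 reactions: a reaction energy shifts by 2.1 kcal/mol in the median, a difference by 0.2 kcal/mol (sizes only); eight in ten differences change by 0.6 kcal/mol at most; 296 pairs can be ranked at M06-2X/def2-TZVP, and at ωB97M-V/def2-TZVP the ranking is unchanged in 273, reversed in none and lost, as too close, in 23; this pair is part of that count.

Given a further pair from this class, the difference at M06-2X/def2-TZVP is kept as the estimate at ωB97M-V/def2-TZVP, with 0.6 kcal/mol either way covering eight cases out of ten; of the 296 ranked pairs the ranking survives in 273; one reaction energy alone shifts by 2.1 kcal/mol in the median, at least double the 0.2 kcal/mol of a difference; the 0.6 kcal/mol reflects how the differences scatter, not how accurate either level is.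

Carried over unchanged, this pair's difference would be off by 0.1 kcal/mol, within the 0.6 kcal/mol allowed; the chloro member stays the lower member, at M06-2X/def2-TZVP and at ωB97M-V/def2-TZVP.

How often such an estimate holds was counted on some computed cases of the class; for further cases it may hold less often.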